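In `C[Si](C)(C)C[C@H:3]([C:8]#[CH:1])[O:6][S:9]C>>C[Si](C)(C)C[CH:3]=[C:8]=[CH:1][S@:9](C)=[O:6]`, the bond C1-S9 has to be made and the bond C3-O6 has to be broken. As drawn, from left to right, this step is a [2,3]-sigmatropic rearrangement of a propargylic sulfenate to an allenyl sulfoxide. The reactant is an open chain whose stereocentre, C3, carries four different groups: a hydrogen, the oxygen O6, the alkyne carbon C8, and a methylene group bearing a trimethylsilyl group. C8 is tied to C1, a terminal carbon with one hydrogen, by a triple bond. O6 links C3 to S9 through two single bonds, and S9 carries a methyl group as its second substituent. On the product side the chain C3, C8, C1 is an allene. C8-C3 rises to a double bond, and C1-C8, a triple bond in the reactant, is a double bond in the product, with C8 standing between the two. C3 keeps its hydrogen and the silyl-bearing methylene group, and it is a stereocentre on the reactant side alone. C1 holds its hydrogen and the new bond to sulfur. O6-S9 rises to a double bond, with O6 as a terminal oxygen on S9. The sulfur carries the methyl group, O6 and C1, and the drawing gives it a defined configuration. The energies are electronic, in the gas phase; both levels are run on one set of geometries, from B3LYP-D3(BJ)/def2-SVP; each reaction energy is taken between the reactant and the product, each at its lowest located minimum. The reaction energy of this step is 1.5 kcal/mol at B3LYP-D3(BJ)/def2-SVP, -9.8 kcal/mol at B3LYP-D3(BJ)/def2-TZVP: a shift of -11.3 kcal/mol; so the reaction energy changes sign with the level. Among the 138 steps counted for this class, the shift has a median of -11.8 kcal/mol, eight of ten from -13.0 kcal/mol to -11.2 kcal/mol; among those counted, this step lies inside that span. For a further step of this class, take 11.8 kcal/mol off the value at B3LYP-D3(BJ)/def2-SVP, and the result estimates that step's reaction energy at B3LYP-D3(BJ)/def2-TZVP, usually to within 1.2 kcal/mol, that span's farthest reach from its median; that margin is on the change of level alone. For this step the rule yields 1.5 kcal/mol less 11.8 kcal/mol, that is -10.3 kcal/mol, where B3LYP-D3(BJ)/def2-TZVP gives -9.8 kcal/mol; the difference, 0.5 kcal/mol, is inside the margin; taken over unchanged, the value at B3LYP-D3(BJ)/def2-SVP would lie 11.3 kcal/mol from the one at B3LYP-D3(BJ)/def2-TZVP.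

How often such an estimate holds was counted on some computed cases of the class; for further cases it may hold less often.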